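The ring of `O=C1CC[N+:6](=[CH2:2])[N-:7]1` has five members and holds one carbonyl group. N7 bears the negative charge and is bonded to the carbonyl carbon. N6 bears the positive charge, is bonded to N7 and to a ring methylene carbon, and carries C2 through a double bond. In `CCO[C:5](C)=[CH2:1]` the alkene carbon C5 bears an ethoxy group and a methyl group, and its double-bond partner C1 is a methylene end. Across the arrow stands `CCO[C@@:5]1(C)[CH2:2][N:6]2CCC(=O)[N:7]2[CH2:1]1`. There C5 keeps the ethoxy and methyl groups and is bonded to C2 and C1, and N7 is bonded to C1. N6 and N7 stay bonded to each other, the drawing holds no formal charges, and the carbonyl group stands where it stood.

As drawn, from left to right, this step is a 1,3-dipolar cycloaddition of an azomethine imine to an alkene.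

Two bonds form, C2-C5 and N7-C1, and they close a new ring of C5, C2, N6, N7 and C1. That ring shares N6 and N7 with the old one. C2-N6 drops to a single bond. C5-C1 drops to a single bond.

Energies and bond orders come in from here. The setting, unless another is named: electronic energy, B3LYP-D3(BJ)/def2-SVP, the gas phase, with a barrier measured from the complex of the two partners. The bond orders are of Wiberg's kind, in the IAO basis and the charges are IAO charges.

How far does C2 stand from C5, and N7 from C1, at the start of the stretch in which the bonds change? 1% into the stretch of the path in which the bonds change, the electronic energy at B3LYP-D3(BJ)/def2-SVP in the gas phase stands at 10.7 kcal/mol above the complex of the two partners; C2-C5 is 2.69 Å long (bond order 0.05), N7-C1 is 2.61 Å long (0.05).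

Where does the transition state lie? 46% of the stretch of the path in which the bonds change lies before the transition state.

How high does it stand? The saddle point carries a 21.4 kcal/mol barrier in electronic energy above the complex of the two partners at B3LYP-D3(BJ)/def2-SVP in the gas phase. Beside it stands a 24.3 kcal/mol barrier in electronic energy above the complex of the two partners at ωB97M-V/def2-TZVP//B3LYP-D3(BJ)/def2-SVP in the gas phase. The transition state in the calculation is exo, with the methyl group on C5 as the reference group.

Is that transition state early or late? Early or late is judged here by the bond orders: on average the two forming bonds have come 38% of their way at the transition state (early under 40%, late over 60%), which makes it early; the place on the way, in per cent of the stretch, is a second measure. Along the path the bonds change in one stage.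

Where do C2-C5 and N7-C1 stand towards the close of the stretch? 76% into the stretch of the path in which the bonds change, the electronic energy at B3LYP-D3(BJ)/def2-SVP in the gas phase stands at 6.1 kcal/mol above the complex of the two partners; C2-C5 is 1.69 Å long (bond order 0.85), N7-C1 is 1.93 Å long (0.70). The point at 76% of that stretch is not the path's end: its energy stands 34.4 kcal/mol above the minimum at the product end of the path. The step has a reaction energy that comes to -28.3 kcal/mol in electronic energy between the minima at the two ends of the path at B3LYP-D3(BJ)/def2-SVP in the gas phase.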